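Exam question: what path does the step `COC(=O)c1ccc(/[C:7]([CH3:8])=[CH:6]/[C:3](C)=[O:2])cc1>>COC(=O)c1ccc([C:7](=[CH2:8])/[CH:6]=[C:3](/C)[OH:2])cc1` take, where on it does the transition state lie, and how high is the barrier?

Answer. C7 carries the benzene ring, whose para position holds the methyl ester group, and it also carries the methyl carbon C8. C7 is joined by a double bond to C6. C6 bears one hydrogen and is bonded to the carbonyl carbon C3. C3 carries a methyl group of its own and the carbonyl oxygen O2. H8 is one of the three hydrogens on C8.

As drawn, H8-O2 forms and H8-C8 breaks. In the same step C8-C7 rises to a double bond, C7-C6 drops to a single bond, C6-C3 rises to a double bond and C3-O2 drops to a single bond. On the right of the drawing C8 is a terminal methylene carbon, C7 still carries the ring, C6 still bears its one hydrogen, and O2 bears the former H8 as a hydroxyl group on C3.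

The step drawn here, read from left to right, is a [1,5] sigmatropic shift of hydrogen from a methyl group, cis to the carbonyl group, to the oxygen of an enone or enal, giving a dienol.

To follow the step, each bond is judged by its length and its order. The bond orders are of Wiberg's kind, in the IAO basis and the charges are IAO charges. The drawing leaves open how high the barrier is, where the transition state lies on the path, and how far the two bonds to H8 have come there. What follows is electronic energy at B3LYP-D3(BJ)/def2-SVP in the gas phase wherever nothing else is named, with each barrier counted from the minimum at the reactant end of the path.

The atoms to watch are H8, C8 and O2. 23% of the way along the stretch of the path in which the bonds change the electronic energy at B3LYP-D3(BJ)/def2-SVP in the gas phase lies 17.5 kcal/mol above the minimum at the reactant end of the path; H8-O2 measures 1.55 Å (bond order 0.14), H8-C8 measures 1.14 Å (0.76).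

Where does the transition state lie? The transition state lies at 42% of the stretch of the path in which the bonds change.

What do H8-O2 and H8-C8 measure at that point? 42% of the way along the stretch of the path in which the bonds change the electronic energy at B3LYP-D3(BJ)/def2-SVP in the gas phase lies 26.4 kcal/mol above the minimum at the reactant end of the path; H8-O2 measures 1.24 Å (bond order 0.42), H8-C8 measures 1.39 Å (0.43).

How high is the barrier? The step has a barrier in electronic energy above the minimum at the reactant end of the path at B3LYP-D3(BJ)/def2-SVP in the gas phase that comes to 26.4 kcal/mol. Beside it stands a barrier in electronic energy above the minimum at the reactant end of the path at ωB97M-V/def2-TZVP//B3LYP-D3(BJ)/def2-SVP in the gas phase that comes to 28.9 kcal/mol.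

Is the transition state early, central or late? Early or late is judged here by the bond orders: on average the two forming and breaking bonds have come 53% of their way at the transition state (early under 40%, late over 60%), which makes it central; the place on the way, in per cent of the stretch, is a second measure. Along the path the bonds change in one stage.

The bond to watch now is H8-C8. 74% of the way along the stretch of the path in which the bonds change the electronic energy at B3LYP-D3(BJ)/def2-SVP in the gas phase lies 17.1 kcal/mol above the minimum at the reactant end of the path; H8-O2 measures 0.99 Å (bond order 0.73), H8-C8 measures 1.74 Å (0.11).

From the point at 74% of that stretch the energy has 6.8 kcal/mol yet to fall to the minimum at the product end of the path. The calculation gives a reaction energy in electronic energy between the minima at the two ends of the path at B3LYP-D3(BJ)/def2-SVP in the gas phase that comes to 10.3 kcal/mol.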